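Which bonds have to be made and broken, and between which atoms, in `O=[c:3]1[o:1][c:5](-c2ccccc2)[n:4][n:2]1-c1ccoc1>>O=[C:3]=[O:1].c1ccc([C:5]#[N+:4][N-:2]c2ccoc2)cc1`?

As drawn, from left to right, this step is a loss of carbon dioxide from a 1,3,4-oxadiazol-2(3H)-one to a nitrile imine.

C5-O1 and N2-C3 are the two bonds that break, and no bond forms between atoms that stand apart on the left. The reactant holds a five-membered ring, read round as O1, C3, N2, N4, C5 and back to O1. C3 is a carbonyl carbon: it is bonded to O1 and to N2, and by a double bond to an unlabelled oxygen. C5 is bonded to O1, carries a phenyl group and is drawn with a double bond to N4. N2 is bonded to C3 and to N4 and carries a furyl group.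

Breaking the two bonds opens the ring at two places and gives two molecules. One holds C3, O1 and the unlabelled oxygen. In it, C3-O1 rises to a double bond, and C3 has two double bonds to oxygen: this is carbon dioxide. The other is an open chain of C5, N4 and N2, with the phenyl group at C5 and the furyl group at N2. C5-N4 is drawn there as a triple bond, N4 bears a formal positive charge and N2 a formal negative charge. Counting neighbours, C5 has three on the left and two on the right, N2 has three on the left and two on the right, and O1 has two on the left and one on the right.

The geometries are those optimised in the gas phase, and a solvent model enters by single-point energies on them; every barrier is taken from the reactant at its lowest located minimum; the level is B3LYP-D3(BJ)/def2-SVP throughout, and the kind of energy is electronic. For this step a barrier of 49.8 kcal/mol in a conductor-like polarizable continuum model of acetonitrile stands beside one of 50.2 kcal/mol in the SMD (solvation model based on density) continuum model of acetonitrile: the change of model shifts the barrier by +0.4 kcal/mol. Looking at all 111 counted steps of this class, eight of ten shifts lie from +0.2 kcal/mol to +0.8 kcal/mol, around a median of +0.5 kcal/mol; this step belongs to those counted and lies within that span. If a further step of this class is in question, the class's rule gives that step's barrier in the SMD model of acetonitrile as the one in the conductor-like model of acetonitrile plus 0.5 kcal/mol, plus or minus 0.3 kcal/mol (so far does the span reach from its median); such a margin leaves each model's own error aside; the margin of this class is larger than half of its median shift (0.3 kcal/mol against 0.5 kcal/mol): in eight of ten counted steps the barrier shifts the same way, by +0.2 kcal/mol at one end and +0.8 kcal/mol at the other. This step's barrier by the rule is 49.8 kcal/mol plus 0.5 kcal/mol, which is 50.3 kcal/mol; computed in the SMD model of acetonitrile, the barrier is 50.2 kcal/mol, and that leaves 0.1 kcal/mol, inside the margin; without the 0.5 kcal/mol of the rule the gap is 0.4 kcal/mol. On the same geometries the more reliable ωB97M-V/def2-TZVP puts this step's gas-phase barrier 7.1 kcal/mol higher than B3LYP-D3(BJ)/def2-SVP does.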